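Which bonds have to be made and which broken, atom by atom, in `FC(F)(F)[C:1]#[N+:3][O-:2].O=S(=O)(c1ccc(Cl)cc1)[C:8]#[N:5]>>O=S(=O)(c1ccc(Cl)cc1)[c:8]1[o:2][n:3][c:1](C(F)(F)F)[n:5]1`?

Two bonds have to be made, C1-N5 and O2-C8. The step drawn here, read from left to right, is a 1,3-dipolar cycloaddition of a nitrile oxide to a cyano group.

Take the molecules one at a time. The nitrile oxide is `[O-:2][N+:3]#[C:1]C(F)(F)F`: C1 is triple-bonded to N3, and N3 carries the formal positive charge and is bonded to O2, which carries the formal negative charge. A trifluoromethyl group sits on C1. The partner is `[N:5]#[C:8]S(=O)(=O)c1ccc(Cl)cc1`, where C8 is triple-bonded to N5 in the cyano group. C8 is attached to the sulfur of a sulfonyl group, and that sulfur carries two oxygens and a benzene ring with a chlorine para to it.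

The new bonds join the ends of these two units: C1-N5 links the nitrile oxide carbon to the cyano nitrogen, and O2-C8 links the nitrile oxide oxygen to the cyano carbon. The product is `O=S(=O)(c1ccc(Cl)cc1)[c:8]1[n:5][c:1](C(F)(F)F)[n:3][o:2]1`. The drawing marks no bond as broken outright. C1-N3 and N5-C8, each triple in its reactant, are drawn as double bonds in the product, and the formal charges on N3 and O2 are gone from the drawing. At the saddle point the reacting atoms form a ring of five atoms.

The barriers told here are electronic energies, all at B3LYP-D3(BJ)/def2-SVP; no structure was relaxed in a solvent model: each such model acts on the gas-phase geometries as they are; each barrier stands above the separated molecules. In the gas phase this step's barrier is 8.0 kcal/mol; in a conductor-like polarizable continuum model of acetonitrile it is 10.7 kcal/mol; the shift with the change of medium is +2.7 kcal/mol. In the class as counted, 66 steps, the shift of the barrier has +3.7 kcal/mol as its median and +2.7 kcal/mol to +5.1 kcal/mol as the span of eight in ten; this step belongs to those counted and lies at the lower edge of that span. Turning to a further step of this class, the barrier in the conductor-like model of acetonitrile is estimated as the one in the gas phase plus 3.7 kcal/mol; the margin that goes with the estimate is 1.4 kcal/mol, the span's greatest distance from the median; no error of a continuum model is in that margin, only the spread of the shift. On the present step 8.0 kcal/mol plus 3.7 kcal/mol comes out at 11.7 kcal/mol; in the conductor-like model of acetonitrile the calculation finds 10.7 kcal/mol; the gap, 1.0 kcal/mol, lies inside the margin; the barrier in the gas phase, left as it is, lies 2.7 kcal/mol from the value computed in the conductor-like model of acetonitrile.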